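At the reactant end of the path every bond stands as in the left-hand structure of the step, `C[C:10]([CH3:2])=[CH:7][C-:6](C)[N+:4]#[C:9]c1ccoc1>>C[C:10](=[CH2:2])/[CH:7]=[C:6](C)\[N:4]=[CH:9]\c1ccoc1`. Reading along that structure, C2 is a methyl carbon with H2 among its three hydrogens, and it is bonded to C10 beside a second methyl group. C10 is doubly bonded to C7, which carries one hydrogen. C7 is singly bonded to C6, and C6 bears another methyl group and the formal negative charge. C6 is joined to N4, which bears the formal positive charge, and N4 is triply bonded to C9. C9 carries a furan ring, a five-membered ring with one oxygen atom, attached through a ring carbon.

The step drawn here, read from left to right, is a [1,6] shift of hydrogen from a methyl group, cis to the dipole on the far carbon of the vinyl group, to the nitrile carbon of a C-vinyl nitrile ylide, giving a 2-azatriene.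

The right-hand structure tells which bonds have to change. H2 is lost from C2 and bound to C9, so H2-C9 forms and H2-C2 breaks. Along the carbon chain, C2-C10 rises to a double bond, C7-C6 rises to a double bond and C10-C7 drops to a single bond. N4 and C9 are joined by a double bond on the right, C9 carries the former H2 and the furan ring, and neither C6 nor N4 bears a formal charge there. The furan ring is drawn alike on both sides.

The path has a single stage. Along the path, the level is B3LYP-D3(BJ)/def2-SVP in the gas phase, the energies are given in electronic energy and a barrier is counted from the minimum at the reactant end of the path, unless something else is named. Bond orders are Wiberg bond orders in the IAO basis.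

Where does H2 stand between C2 and C9 on the way up? In the calculation, at 51% of the stretch of the path in which the bonds change, the electronic energy at B3LYP-D3(BJ)/def2-SVP in the gas phase is 7.9 kcal/mol above the minimum at the reactant end of the path, with H2-C9 at 1.66 Å (bond order 0.18), H2-C2 at 1.16 Å (0.75).

Where, on the way of H2 from C2 to C9, does the transition state lie? 64% of the stretch of the path in which the bonds change lies before the transition state. How far have the bonds around H2 come at that saddle point? Judged by how far the bond changes have come at the transition state, 44% on average (under 40% early, over 60% late), the transition state is central; the per cent of the stretch says where it lies on the way, which is another measure. What does the passage of H2 between C2 and C9 cost? The calculation finds a barrier of 9.8 kcal/mol above the minimum at the reactant end of the path, in electronic energy at B3LYP-D3(BJ)/def2-SVP in the gas phase. Beside it stands a barrier of 13.5 kcal/mol above the minimum at the reactant end of the path, in electronic energy at ωB97M-V/def2-TZVP//B3LYP-D3(BJ)/def2-SVP in the gas phase.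

Which atom holds H2 once the saddle point is passed? On the computed path, at 76% of the stretch of the path in which the bonds change, the electronic energy at B3LYP-D3(BJ)/def2-SVP in the gas phase is 4.1 kcal/mol above the minimum at the reactant end of the path, with H2-C9 at 1.17 Å (bond order 0.72), H2-C2 at 1.60 Å (0.20). At 76% of that stretch the path is not yet at its end: the energy there lies 22.9 kcal/mol above the minimum at the product end of the path. The step as a whole comes out with a -18.8 kcal/mol reaction energy between the minima at the two ends of the path, in electronic energy at B3LYP-D3(BJ)/def2-SVP in the gas phase.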